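In the reaction as drawn, `COC(=O)[C@:3]12[CH:7]=[CH:6][C@H:1]([C:5](=O)[O:10]1)[C:11](C)=[CH:2]2>>COC(=O)[c:3]1[cH:7][cH:6][cH:1][c:11](C)[cH:2]1.O=[C:5]=[O:10]`, C3 bears the methyl ester group and O10, C1 bears one hydrogen and C5, and C11, the neighbour of C1, bears a methyl group. As drawn, from left to right, this step is a retro-Diels-Alder loss of carbon dioxide from the bicyclic adduct of a 2-pyrone and an alkyne. The reactant `COC(=O)[C@:3]12[CH:7]=[CH:6][C@H:1]([C:5](=O)[O:10]1)[C:11](C)=[CH:2]2` is a bicycle with C1 and C3 as its bridgeheads, spanned by three bridges of two atoms each: the alkene C6-C7, the alkene C11-C2 with the methyl group on C11, and the lactone bridge C5-O10, in which C5 is a carbonyl carbon. The product side holds two separate molecules. One, `COC(=O)[c:3]1[cH:7][cH:6][cH:1][c:11](C)[cH:2]1`, is a benzene ring of the six carbons C1, C6, C7, C3, C2 and C11, with the ester group on C3, the methyl group on C11, and C2 between them. The other, `O=[C:5]=[O:10]`, is carbon dioxide, made up of C5, O10 and the carbonyl oxygen of the bridge. Two bonds break, C1-C5 and C3-O10, the links of the lactone bridge to the bridgeheads. No new bond joins two atoms that stand apart in the reactant. C5-O10 rises to a double bond. C1-C6, C1-C11, C7-C3 and C3-C2 gain double-bond character in the benzene ring, where C6-C7 and C11-C2 also stand as ring bonds. Reaction energies are differences between the separate, relaxed molecules of the two sides; only the level of the energy changes: the geometries are those of B3LYP-D3(BJ)/def2-SVP; electronic energies in the gas phase are used throughout. The reaction energy of this step is -53.0 kcal/mol at B3LYP-D3(BJ)/def2-SVP, -57.9 kcal/mol at B3LYP-D3(BJ)/def2-TZVP: the reaction energy shifts by -4.9 kcal/mol. In this class, with 367 steps counted, the same change of level shifts the reaction energy by -5.2 kcal/mol in the median, by -6.1 kcal/mol to -4.8 kcal/mol in eight of ten; this step, one of those counted, lies inside that span. With a further step of this class in hand, the class's rule gives its reaction energy at B3LYP-D3(BJ)/def2-TZVP as the one at B3LYP-D3(BJ)/def2-SVP less 5.2 kcal/mol, allowing 0.9 kcal/mol, that span's farthest reach from its median; that margin is on the change of level alone. For this step the rule yields -53.0 kcal/mol less 5.2 kcal/mol, that is -58.2 kcal/mol; at B3LYP-D3(BJ)/def2-TZVP the calculation gives -57.9 kcal/mol, a gap of 0.3 kcal/mol, inside the margin. For steps of this kind the more reliable ωB97M-V/def2-TZVP puts the reaction energy about 9 kcal/mol higher than B3LYP-D3(BJ)/def2-TZVP does, which would make it about -49 kcal/mol for this step.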